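`C[CH:8]=[C:4]=O.C[Si](C)(C)CC[CH:7]=[O:9]`

Four ketenes, one aldehyde. Each ketene carries its varied group on the terminal carbon C8, beside one hydrogen, and C8 is double-bonded to the central carbon C4, which holds the ketene oxygen. As drawn, the ketenes are `CC=C=O` for the methyl member, `O=C=CBr` for the bromo member, `O=C=CCl` for the chloro member and `O=C=CF` for the fluoro member. The partner never changes: `C[Si](C)(C)CC[CH:7]=[O:9]`, whose carbonyl carbon C7 holds one hydrogen and a two-carbon chain ending in a trimethylsilyl group, with O9 as the carbonyl oxygen.

Written out for the methyl member, the whole step is `C[CH:8]=[C:4]=O.C[Si](C)(C)CC[CH:7]=[O:9]>>C[Si](C)(C)CC[C@@H:7]1[C@H:8](C)[C:4](=O)[O:9]1`. The same labelled atoms react in all four members. C8-C7 forms and C4-O9 forms. C8-C4 drops to a single bond and C7-O9 drops to a single bond. As drawn, C4 starts with two double bonds, one to C8 and one to the ketene oxygen. It ends with its double bond to that oxygen and single bonds to C8 and O9. C7 ends singly bonded to both C8 and O9. The product drawn for the methyl member, `C[C@@H]1C(=O)O[C@@H]1CC[Si](C)(C)C`, contains a four-membered ring of three carbons and one oxygen, and the other three products contain the same ring.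

The varied group therefore sits directly on a reacting atom. Sorted by the atom joined to C8, the members make two sets: bromo, chloro and fluoro put a halogen there, and methyl puts a carbon there. C4 and the whole aldehyde partner look the same in every member as drawn.

What would one expect from the structures alone? The forecaster reasoned that the order of the barriers would be set by the group on C8 alone. It reasoned that the decisive first event would be attack of the carbonyl oxygen O9 on the electrophilic C4. The forecaster argued that anything draining density from the ketene should pull the transition state down. The forecaster judged the methyl group a weak donor and expected the methyl member to have the highest barrier. The forecaster expected that all three halogens would withdraw by induction and would stabilize the negative charge developing on the ketene fragment. The forecaster argued that chlorine would give the best balance of a strong inductive pull and only modest back-donation. The forecaster thought that bromine would act much like chlorine electronically but that its larger size would place it slightly above chlorine. The forecaster reasoned that fluorine would withdraw most strongly by induction but that its strong pi donation would offset this. The forecaster expected that offset to leave the fluoro member above the heavier halogens and below the methyl member.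

Energies now: the level is ωB97M-V/def2-TZVP//B3LYP-D3(BJ)/def2-SVP in the gas phase and the energies are given in electronic energy, unless something else is named; a barrier is counted from the separated molecules. On the order of the barriers, the blind forecast that the barriers would rise in the order the chloro member, the bromo member, the fluoro member and the methyl member does not hold: in rising order of the barrier in electronic energy above the separated molecules at ωB97M-V/def2-TZVP//B3LYP-D3(BJ)/def2-SVP in the gas phase: the fluoro member, 11.5 kcal/mol; the chloro member, 15.9 kcal/mol; the bromo member, 17.1 kcal/mol; the methyl member, 22.9 kcal/mol. Across the four ketenes the calculation gives a range of 11.4 kcal/mol between the lowest and the highest value of the barrier in electronic energy above the separated molecules at ωB97M-V/def2-TZVP//B3LYP-D3(BJ)/def2-SVP in the gas phase in the series.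

Over on the product side, in rising order of the reaction energy in electronic energy between the separate, relaxed molecules of the two sides at ωB97M-V/def2-TZVP//B3LYP-D3(BJ)/def2-SVP in the gas phase: the fluoro member, -46.7 kcal/mol; the chloro member, -39.7 kcal/mol; the bromo member, -38.3 kcal/mol; the methyl member, -34.7 kcal/mol.

Does the reaction energy go along with the barrier here?

Among the four members, the reaction energy between the separate, relaxed molecules of the two sides rises with the barrier in electronic energy above the separated molecules at ωB97M-V/def2-TZVP//B3LYP-D3(BJ)/def2-SVP in the gas phase.

On to the geometry of the transition states. By bond order is meant the Wiberg bond order in the IAO basis, at B3LYP-D3(BJ)/def2-SVP. The transition state is early in all four members. Two new bonds to watch here, C8-C7 and C4-O9. Starting with the carbon-carbon contact, in rising order of the length of C8-C7 at the transition state: the bromo member, 2.33 Å, and the methyl member, 2.35 Å, and the chloro member, 2.36 Å, about the same; the fluoro member, 2.41 Å. For the carbon-oxygen contact, the optimised structures have C4-O9 at 1.81 Å at the transition state of the fluoro member and C4-O9 at 1.75 Å at the transition state of the chloro member. The other two ketenes give C4-O9 at 1.76 Å at the transition state of the bromo member and C4-O9 at 1.78 Å at the transition state of the methyl member.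

Last entry in these notes: the bond orders, one ketene at a time. With fluorine on C8, C8-C7 has covered 23% of the way to its product bond order at the transition state of the fluoro member, and C4-O9 has covered 37% of the way to its product bond order. Swapping in chlorine, C8-C7 has covered 26% of the way to its product bond order at the transition state of the chloro member, and C4-O9 has covered 43% of the way to its product bond order. With bromine in that place, C8-C7 has covered 27% of the way to its product bond order at the transition state of the bromo member, and C4-O9 has covered 42% of the way to its product bond order. And with the one carbon group of the set, C8-C7 has covered 30% of the way to its product bond order at the transition state of the methyl member, and C4-O9 has covered 41% of the way to its product bond order.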